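Faced with the two structures, the forecaster pictured a linear dipole adding across a carbon-carbon double bond. As drawn, from left to right, this step is a 1,3-dipolar cycloaddition of a nitrile ylide to an alkene. Partner A is `[CH:8]#[N+:5][CH2-:1]`, which bears C1, N5 and C8, and partner B is `O=C/[CH:7]=[CH:3]/C(F)(F)F`, which bears C3 and C7. In partner A, N5 stands between C1, a methylene carbon, and C8, a carbon with one hydrogen. In partner B, the double bond C7-C3 carries the formyl group on C7 and the trifluoromethyl group on C3. Two bonds must form, C8-C7 and C1-C3, and C7-C3 drops to a single bond while C8-N5 drops to a double bond. The drawn product is a five-membered ring bearing both groups.

The forecaster reasoned that partner A would be strongly electron-rich and would react through its filled orbital. The formyl and trifluoromethyl groups were expected to withdraw electrons from partner B. The gap between the filled orbital of the dipole and the empty orbital of the alkene should then be small, and the barrier should be low. The forecaster reasoned that C1 would be the nucleophilic end of the dipole, probably mistakenly, since in a simple nitrile ylide that end is usually the nitrile carbon, here C8. It judged C3 to be the most electrophilic site of partner B as the carbon beta to the carbonyl. It expected C1-C3 to be well advanced and C8-C7 to be much longer, with the closure at C7 lagging. The forecaster judged the reaction strongly exothermic, and it concluded that the transition state should come early.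

The calculation takes up these matters one at a time, beginning with the geometry. There, the path runs in one stage, and the transition state, with the formyl group s-cis to the reacting double bond, carries a single imaginary frequency of 269i cm-1. The optimised structure has C1-C3 measuring 2.44 Å at the transition state. The forecast of 2.20 Å for C1-C3 is 0.24 Å shorter than the calculated value. The second forming bond appears with C8-C7 measuring 2.51 Å. The forecast of 2.60 Å for C8-C7 is 0.09 Å longer than the calculated value and counts as a hit. The forming bonds are, however, closer to each other in length than the forecaster expected. Further on come C1-C3 measuring 1.56 Å at the product end of the path and C8-C7 measuring 1.53 Å.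

Distances alone leave open how much bonding is present, and bond orders address that question. Charges are IAO charges and bond orders are Wiberg bond orders in the IAO basis, at B3LYP-D3(BJ)/def2-SVP. The saddle point has a C1-C3 bond order of 0.24 at the transition state and a C8-C7 bond order of 0.18. Alongside them stand a C7-C3 bond order of 1.60 and an N5-C1 bond order of 1.47. C1-C3 has made 21% of its change in bond order, and C8-C7 has made 15% of its change in bond order. The two forming bonds have made 18% of their change in bond order on average, with a synchronicity of 0.83 at the transition state. As for the position of the saddle point along the path, the blind forecast that the transition state would be early holds: the saddle point is early.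

The movement of charge between the two molecules is the next thing to examine. Partner A has given up 0.22 e of charge at the transition state, and partner B has taken up 0.22 e of charge at the transition state.

Energies remain. Unless something else is named, an energy here is an electronic energy at ωB97M-V/def2-TZVP on geometries from B3LYP-D3(BJ)/def2-SVP in the gas phase, and a barrier is counted from the separated molecules. Among the frontier orbitals, the calculation places the HOMO of partner A at -5.8 eV at B3LYP-D3(BJ)/def2-SVP and the LUMO of partner B at -2.8 eV at B3LYP-D3(BJ)/def2-SVP. The gap from the HOMO of partner A to the LUMO of partner B at B3LYP-D3(BJ)/def2-SVP, 3.0 eV, is smaller than the gap from the HOMO of partner B to the LUMO of partner A at B3LYP-D3(BJ)/def2-SVP, 7.3 eV. Bringing each molecule to its shape at the saddle point carries a cost. The electronic distortion energy of partner A at B3LYP-D3(BJ)/def2-SVP in the gas phase, 8.2 kcal/mol, is larger than that of partner B, 4.6 kcal/mol. Against that cost stands an electronic interaction energy of -19.3 kcal/mol between the two distorted partners at the transition state at B3LYP-D3(BJ)/def2-SVP in the gas phase.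

For the step as a whole, the calculation gives a reaction energy in electronic energy between the separate, relaxed molecules of the two sides at ωB97M-V/def2-TZVP//B3LYP-D3(BJ)/def2-SVP in the gas phase that comes to -78.4 kcal/mol. Starting from the complex, the path meets a barrier in electronic energy above the complex of the two partners at ωB97M-V/def2-TZVP//B3LYP-D3(BJ)/def2-SVP in the gas phase that comes to 3.9 kcal/mol. Counting from the separated molecules brings a barrier in electronic energy above the separated molecules at ωB97M-V/def2-TZVP//B3LYP-D3(BJ)/def2-SVP in the gas phase that comes to -3.0 kcal/mol. The blind forecast of 4.0 kcal/mol for the barrier in electronic energy above the separated molecules at ωB97M-V/def2-TZVP//B3LYP-D3(BJ)/def2-SVP in the gas phase lies 7.0 kcal/mol over the calculated value.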